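What has to be known about this step, and what can the structures alone supply? They come first: `OC[C@H]1c2c([c:4]([cH:10][c:6](CCCO)[cH:9]2)[O:7][C:2](C)(C)[CH:3]=[CH2:5])O[C@@H]1c1ccc(c(OC)c1)O[C@@H]1O[C@@H](C)[C@@H]([C@@H](O)[C@H]1O)O>>[O:7]=[C:4]1[C@@H:10]([C:6](CCCO)=[CH:9]C2[C@@H]([C@H](OC1=2)c1cc(c(cc1)O[C@H]1[C@@H]([C@@H]([C@H]([C@H](C)O1)O)O)O)OC)CO)[CH2:5][CH:3]=[C:2](C)C`. The forecaster thought first of the tertiary carbon C2 on the ether oxygen O7. It reasoned that the two methyl groups on C2 would weaken the C2-O7 bond. The forecaster argued that they would stabilise a partial positive charge on the allyl fragment. The forecaster expected the ring and its neighbouring ring oxygen to help the phenoxy fragment carry the negative charge, and it expected some added nucleophilicity at C10. The forecaster concluded that the barrier would lie below that of the parent allyl aryl ether. It assumed that one methyl group would cost a little, and that this cost would keep the estimate from dropping much further. What about the lengths of the two changing bonds? The forecaster reasoned that the tertiary centre would stretch C2-O7 beyond the partial bonds of the parent. It expected C5-C10 to remain long as well, with the cleavage eased by substitution.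

Now for what the drawing itself settles. In kind, the step is a Claisen shift of an allyl aryl ether. In the reactant O7 joins the ring carbon C4 to C2, and C2 carries two methyl groups and the vinyl unit C3-C5. C10 is the ring carbon beside C4 that bears a hydrogen, and C6 carries the hydroxypropyl chain. Between the two structures C5-C10 forms and C2-O7 breaks. In the product O7-C4 is a carbonyl group, C3-C2 is a double bond, C5-C3 is a single bond and C6-C9 is a double bond. C10 there bears a hydrogen and the chain through C5.

What has to be settled next is the energy. A neural network potential named OrbMol v2 supplied both energies and geometries. The zero is the minimum on the reactant side, with gas-phase electronic energy, if nothing else is said. How do the two sides compare? The calculation assigns the step a 7.3 kcal/mol reaction energy from start to end of the path. And how high is the climb? The step has a barrier that comes to 32.5 kcal/mol, and the blind guess of 30.5 kcal/mol for the barrier was 2.0 kcal/mol too low. The barrier rests on a single initial conformer.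

What do the bonds show at the saddle point? The bond orders are of Wiberg's kind, computed with GFN2-xTB. The pair that forms and breaks appears as C5-C10 with a bond order of 0.33 at the saddle point and C2-O7 with a bond order of 0.27. What about the bonds that only change their order? Inside the ring there is C4-C10 with a bond order of 1.19, C10-C6 with a bond order of 1.25 and C6-C9 with a bond order of 1.54. Around O7 and the allyl unit stand O7-C4 with a bond order of 1.45, C3-C2 with a bond order of 1.40 and C5-C3 with a bond order of 1.49.

That leaves the distances, and each needs its own check. For the breaking bond the calculation reports C2-O7 at 1.46 Å at the reactant end of the path. Next comes C2-O7 at 2.12 Å in the transition state, and the guess of 2.40 Å for C2-O7 turned out 0.28 Å too long. For the forming bond the optimised structures have C5-C10 of length 1.57 Å in the path's last minimum. Against that stands C5-C10 at 2.17 Å at the saddle point, and the guess of 2.45 Å for C5-C10 ended up 0.28 Å too long. The potential mimics ωB97M-V/def2-TZVPD. The energy of the saddle point was lowered by three tenths of a kcal/mol, a correction fitted to DFT on steps of this kind.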